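`CC[CH:2]=[N+:1]=[N-:4].C[C:7](C)=[N:6]C(F)(F)F`

Notes to self on this step. C2 carries an ethyl group and one hydrogen, and it is double-bonded to N1, the middle nitrogen of the diazo unit; N1 has the formal plus charge and the terminal nitrogen N4 the formal minus. In the other partner C7 carries two methyl groups and is double-bonded to N6, and N6 carries the trifluoromethyl group. Here is the step as drawn: `CC[CH:2]=[N+:1]=[N-:4].C[C:7](C)=[N:6]C(F)(F)F>>CC[C@@H:2]1[N:1]=[N:4][N:6](C(F)(F)F)[C:7]1(C)C`. As drawn, from left to right, this step is a 1,3-dipolar cycloaddition of a diazo compound to an imine.

Reading the two sides against each other: two bonds form, C2-C7 and N4-N6. The drawing joins carbon to carbon and nitrogen to nitrogen. C7-N6 drops to a single bond, and C2-N1 drops to a single bond as well. The ring in the product has five atoms, in the order C2, N1, N4, N6, C7, with N1 and N4 doubly bonded to each other. C2 keeps its ethyl group and hydrogen, C7 keeps both methyl groups and N6 keeps the trifluoromethyl group, so the three substituted ring atoms sit next to one another. The product is drawn with no formal charges.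

Two conventions for these notes. For the numbers below, unless something else is named, an energy here is an electronic energy at B3LYP-D3(BJ)/def2-SVP in the gas phase and a barrier is counted from the complex of the two partners. One more: by bond order is meant the Wiberg bond order in the IAO basis.

Keep an eye on C2-C7 and N4-N6. In the calculation, 26% into the stretch of the path in which the bonds change, the electronic energy at B3LYP-D3(BJ)/def2-SVP in the gas phase stands at 12.5 kcal/mol above the complex of the two partners; C2-C7 is 2.25 Å long (bond order 0.26), N4-N6 is 2.44 Å long (0.11).

Where does the transition state lie? 40% of the stretch of the path in which the bonds change lies before the transition state. How high is that saddle point? The calculation has a 15.2 kcal/mol barrier in electronic energy above the complex of the two partners at B3LYP-D3(BJ)/def2-SVP in the gas phase. Beside it stands a 15.9 kcal/mol barrier in electronic energy above the complex of the two partners at ωB97M-V/def2-TZVP//B3LYP-D3(BJ)/def2-SVP in the gas phase.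

How far along is the transition state? Early or late is judged here by the bond orders: on average the two forming bonds have come 37% of their way at the transition state (early under 40%, late over 60%), which makes it early; the place on the way, in per cent of the stretch, is a second measure. Do C2-C7 and N4-N6 change together or one after the other? Along the path C2-C7 changes before N4-N6. Which of the two has come further at the transition state? At the transition state, C2-C7 is further along than N4-N6. The path runs in one stage.

Back to the lengths of C2-C7 and N4-N6: 49% into the stretch of the path in which the bonds change, the electronic energy at B3LYP-D3(BJ)/def2-SVP in the gas phase stands at 13.4 kcal/mol above the complex of the two partners; C2-C7 is 1.87 Å long (bond order 0.67), N4-N6 is 2.21 Å long (0.35). The path goes on beyond the point at 49% of that stretch: the energy there is still 31.2 kcal/mol above the minimum at the product end of the path. For the whole step the calculation finds a reaction energy of -17.8 kcal/mol in electronic energy between the minima at the two ends of the path at B3LYP-D3(BJ)/def2-SVP in the gas phase.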